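Let us start with what is on the board. The reactant `O[CH:6]1[O:7][CH2:4][CH2:3]1` is a ring of four atoms as drawn: C6, O7, C4 and C3. C6 carries a hydroxyl group and is bonded to the ring oxygen O7 on one side and to the methylene carbon C3 on the other. C4 is the second methylene carbon, sitting between O7 and C3. The whole step is `O[CH:6]1[O:7][CH2:4][CH2:3]1>>O[CH:6]=[CH2:3].[O:7]=[CH2:4]`, and the products are `C=CO` and `C=O`.

We read the bond changes off the two drawings. C4-C3 breaks. C6-O7 breaks. C6-C3 rises to a double bond, which leaves the hydroxyl group on an alkene carbon. C4-O7 rises to a double bond, which gives the carbonyl fragment. At the saddle point the reacting atoms form a ring of four atoms, the same C6, O7, C4 and C3 that we have just walked around.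

The saddle point and the minima on both sides of it are optimised at B3LYP-D3(BJ)/def2-SVP in the gas phase, and every other level we write down is a single point on those structures. What is open for us, then? How high is the climb out of the reactant minimum at the level that found the geometries? What does each of the other levels make of the same climb? And what of the energy between the two ends of the path?

Before any energy goes on the board we fix our convention: barriers are counted from the minimum at the reactant end of the path; unless something else is named they are given in electronic energy, in the gas phase, at B3LYP-D3(BJ)/def2-SVP.

Now the climb, level after level: keeping the structures of the saddle point and of the minima on both sides as B3LYP-D3(BJ)/def2-SVP gave them, the barrier in electronic energy above the minimum at the reactant end of the path in the gas phase is 55.7 kcal/mol at B3LYP-D3(BJ)/def2-SVP, 56.2 kcal/mol at B3LYP/def2-SVP and 59.1 kcal/mol at M06-2X/def2-TZVP.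

Next we turn to the two ends of the path. With the geometries' own level we obtain a reaction energy of 7.7 kcal/mol in electronic energy between the minima at the two ends of the path at B3LYP-D3(BJ)/def2-SVP in the gas phase. Leaving the dispersion term away, the calculation gives a reaction energy of 6.6 kcal/mol in electronic energy between the minima at the two ends of the path at B3LYP/def2-SVP//B3LYP-D3(BJ)/def2-SVP in the gas phase. The third level in our row yields a reaction energy of 12.3 kcal/mol in electronic energy between the minima at the two ends of the path at M06-2X/def2-TZVP//B3LYP-D3(BJ)/def2-SVP in the gas phase.

Only now do we set the barriers against each other. As for the dispersion term, at B3LYP-D3(BJ)/def2-SVP, in electronic energy, the D3(BJ) dispersion term moves the barrier, counted from the minimum at the reactant end of the path, by 0.5 kcal/mol, which counts as about the same. Moving on along the row, set against B3LYP-D3(BJ)/def2-SVP, M06-2X/def2-TZVP//B3LYP-D3(BJ)/def2-SVP raises the barrier, counted from the minimum at the reactant end of the path, by 3.4 kcal/mol, both in electronic energy in the gas phase.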